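In `C[N+:2](=[CH2:1])[N-:5]C(=O)C(F)(F)F.c1cc([C:3]#[CH:4])ccn1>>C[N:2]1[CH2:1][CH:4]=[C:3](c2ccncc2)[N:5]1C(=O)C(F)(F)F`, C1-C4 forms and N5-C3 forms, no bond breaks outright, C1-N2 drops to a single bond, and C4-C3 drops from a triple to a double bond. One partner is an open chain of three atoms, C1, N2 and N5, carrying two formal charges. C1 is a methylene end, double-bonded to N2. N2 bears a methyl group and the formal positive charge. N5 bears the formal negative charge and a trifluoroacetyl group, a carbonyl whose carbon carries the trifluoromethyl group. The other partner is an alkyne, with C3 and C4 as its two triple-bonded carbons. C4 is the open end, with one hydrogen. C3 bears a pyridine ring, attached through the ring carbon opposite the ring nitrogen. The product is a neutral ring of five atoms, three carbons and two nitrogens. In it, C1 is a ring methylene between N2 and C4. C3 carries the pyridine ring and N5, and C4 is its partner in the one ring double bond. N5 has three bonds, to N2, C3 and the carbonyl carbon, and N2 has three, to N5, C1 and its methyl group.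

We have computed 42 reactions of this reaction's class ourselves and counted them into a card (the numbers of one class's reactions, counted together); as drawn, each of them is a 1,3-dipolar cycloaddition of an azomethine imine to an alkyne; all of them pair an azomethine imine with a terminal alkyne; where a reaction has more than one path, the card counts the one that bonds the substituted carbon of the alkyne to the nitrogen end of the dipole. Electronic energies throughout, at ωB97M-V/def2-TZVP//B3LYP-D3(BJ)/def2-SVP in the gas phase; barriers are measured from the separated molecules. The card's barriers: median 9.9 kcal/mol; eight in ten from 4.4 kcal/mol to 13.3 kcal/mol. The card checks itself: one member is left out and estimated by the median of the rest, and so each in turn; the mean miss is 2.7 kcal/mol, and for 43% of the members the estimate comes within two kcal/mol. The other members' median gives this reaction 9.9 kcal/mol. The calculation on this reaction itself puts the barrier at 10.7 kcal/mol. This reaction's barrier falls inside the span of eight of ten of the card's barriers. The estimate is 0.8 kcal/mol too low; this miss is smaller than the card's mean error, 2.7 kcal/mol. At the saddle point, C1-C4 spans 2.05 Å to 2.28 Å over the card's middle eight tenths, is estimated at 2.15 Å and calculated at 2.02 Å; N5-C3 spans 2.39 Å to 2.62 Å over the card's middle eight tenths, is estimated at 2.50 Å and calculated at 2.79 Å.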